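Question: what happens, bond by bond, in the step `FC(F)(F)[C:4]#[CH:6].c1ccc2c(c1)O[BH:2]O2>>FC(F)(F)[C:4](=[CH2:6])[B:2]1Oc2ccccc2O1`?

Answer: start from the groups on the reacting atoms. C4 carries the trifluoromethyl group and is triply bonded to C6, which carries one hydrogen at the end of the chain. The second molecule holds a five-membered ring fused to a benzene ring. B2 stands in that ring between two oxygen atoms and carries H2.

The step drawn here, read from left to right, is a hydroboration of an alkyne by a free monomeric borane, boron and hydrogen adding to one side over four centres.

Partner A is `[CH:6]#[C:4]C(F)(F)F`, which bears C4 and C6, and partner B is `[BH:2]1Oc2ccccc2O1`, which bears B2 and H2.

Comparing the two sides of the drawing, two bonds form, C4-B2 and C6-H2, and one breaks, B2-H2, while C4-C6 goes from a triple to a double bond. The boron atom ends on the carbon that bears the trifluoromethyl group, and H2 ends on the terminal carbon. How far has each of these bonds come at the transition state? Which partner gives electrons? What does the step cost, and where does it end?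

The saddle point has 1.78 Å for C4-B2 and 1.69 Å for C6-H2 and 1.26 Å for B2-H2 at the transition state. For comparison, the ends of the path have B2-H2 at 1.19 Å at the reactant end of the path, C4-B2 at 1.55 Å at the product end of the path and C6-H2 at 1.09 Å. How far each bond has come is a question for the bond orders, and the bond orders are of Wiberg's kind, in the IAO basis and the charges are IAO charges, at B3LYP-D3(BJ)/def2-SVP. C4-B2 has made 51% of its change in bond order at the transition state, and C6-H2 has made 19% of its change in bond order. B2-H2 has made 31% of its change in bond order. At the transition state, C6-H2 is less advanced than C4-B2: the bond order of C6-H2 at the transition state, 0.18, is smaller than that of C4-B2, 0.50. On average the three forming and breaking bonds stand at 34% of their change in bond order at the transition state, and this is an early transition state.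

Is there an intermediate on the way? The path runs in one stage. What moves at the saddle point? The structure has a single imaginary frequency of 640i cm-1, and of the stretching of the three forming and breaking bonds in the imaginary mode, C6-H2 makes up 78%.

Now the electrons. Partner A has given up 0.18 e of charge at the transition state, and partner B has taken up 0.18 e of charge at the transition state. The atom C6 shows a charge of -0.14 e on C6 at the reactant end of the path and a charge of -0.01 e on C6 at the transition state.

That leaves the cost of the step. Energies are given in electronic energy at ωB97M-V/def2-TZVP//B3LYP-D3(BJ)/def2-SVP in the gas phase and a barrier is counted from the separated molecules, unless something else is named. The calculation gives a barrier that comes to 34.3 kcal/mol in electronic energy above the separated molecules at ωB97M-V/def2-TZVP//B3LYP-D3(BJ)/def2-SVP in the gas phase. What does it cost to bend each partner into shape? The 8.1 kcal/mol of electronic energy to distort partner A, the 20.6 kcal/mol of electronic energy to distort partner B and the electronic interaction energy of 2.2 kcal/mol between them add up to the barrier of 30.9 kcal/mol in electronic energy above the separated molecules at B3LYP-D3(BJ)/def2-SVP in the gas phase. And where does the step end? It closes with a reaction energy that comes to -57.5 kcal/mol in electronic energy between the separate, relaxed molecules of the two sides at ωB97M-V/def2-TZVP//B3LYP-D3(BJ)/def2-SVP in the gas phase.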